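Which bonds change in `CC(C)=[C:7]=[NH:8].C[CH2:2][CH3:4]>>C[CH:2]=[CH2:4].CC(C)=[CH:7][NH2:8]`, and between which atoms? The bonds change in a ring of six reacting atoms at the saddle point, running C2, H2, C7, N8, H4, C4. Sorted by what happens to the bonds, this step stands with steps that start from two molecules, from a public data set, recomputed at one level, in which likewise a carbon-hydrogen bond forms, a hydrogen-nitrogen bond forms, two carbon-hydrogen bonds break, a carbon-carbon single bond becomes a double bond and a carbon-nitrogen double bond becomes a single bond. The class takes in which changing bonds share an atom and leaves out all else in a structure; in size the members go up to 9 non-hydrogen atoms. The molecule `C[CH2:2][CH3:4]` is propane, a chain of three carbons: C2 is the middle carbon, bearing a methyl group, H2 and one further hydrogen, and C4 is an end carbon, bearing H4 and two further hydrogens. The molecule `CC(C)=[C:7]=[NH:8]` is a cumulated chain: a carbon bearing two methyl groups is double-bonded to C7, C7 bears no hydrogen and is double-bonded to N8, and N8 bears one hydrogen. On one side of the ring, the C2-H2 bond breaks and the H2-C7 bond forms. On the other side, the C4-H4 bond breaks and the H4-N8 bond forms. The C2-C4 bond rises to a double bond, and N8-C7 drops to a single bond. The products are propene, `[CH2:4]=[CH:2]C`, with C2 now bearing its methyl group and one hydrogen and C4 bearing two hydrogens, and `CC(C)=[CH:7][NH2:8]`, in which C7 now bears the former H2 and N8 is an amino nitrogen bearing the former H4 and one further hydrogen. Measured from the separated molecules, the two barriers share one level, B3LYP-D3(BJ)/def2-SVP in the gas phase, which also gave geometries and harmonic frequencies; in this class two molecules meet at the saddle point. To the electronic barrier is added the change in zero-point energy, the energy that a molecule's vibrations keep even at absolute zero. For this step the calculation gives 41.6 kcal/mol in electronic energy and 38.4 kcal/mol with zero-point energy: its correction is -3.2 kcal/mol. Among 43 steps of this class the correction runs from -3.8 kcal/mol to -2.5 kcal/mol in four cases of five, with -3.1 kcal/mol as its median; the step told here lies inside that range. On a further step of the class take 3.1 kcal/mol off the electronic barrier and keep a margin of 0.7 kcal/mol: that held in at least four of five counted steps. For this step the median correction gives 38.5 kcal/mol, the computed barrier 38.4 kcal/mol: a gap of 0.1 kcal/mol, inside the margin. B3LYP-D3(BJ)/def2-SVP puts this step's electronic barrier too low: on the same geometries ωB97M-V/def2-TZVP gives 50.9 kcal/mol.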